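`C[C:4]1=[C:3](c2ccc(F)cc2)[CH2:8][N:2]=[N:9][CH2:1]1`

A methyl group on C4, a para-fluorophenyl group on C3, and plain methylene carbons at C1 and C8, each with its two hydrogens: that is what stands at and beside the reacting atoms in `C[C:4]1=[C:3](c2ccc(F)cc2)[CH2:8][N:2]=[N:9][CH2:1]1>>C[C:4]([C:3](c1ccc(F)cc1)=[CH2:8])=[CH2:1].[N:2]#[N:9]`. The step drawn here, read from left to right, is a retro-Diels-Alder loss of dinitrogen from a 3,6-dihydropyridazine to a diene.

Reactant first. Its central ring has six members, read round as C1, N9, N2, C8, C3, C4. N9 and N2 are neighbours joined by a double bond, and each carries one ring carbon: N2 is bonded to C8, N9 to C1. The ring's other double bond joins C3 and C4, across the ring from the nitrogens. Note the lack of symmetry as drawn: C8 is attached to the carbon with the aryl group, C1 to the carbon with the methyl group. The fluorine sits para on the aryl ring, and no bond of that ring or of the methyl group is on the list of changes.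

Now the bonds. Two bonds break, C8-N2 and C1-N9, and the ring opens at those two places. N9-N2 rises to a triple bond, and the two nitrogens leave as dinitrogen, `N#N`. On the carbon side, C8-C3 rises to a double bond, C4-C1 rises to a double bond, and C3-C4 drops to a single bond. No new link between previously unbonded atoms appears anywhere. The new diene, `[CH2:1]=[C:4](C)[C:3](=[CH2:8])c1ccc(F)cc1`, ends in two methylene carbons, with the aryl group on C3 and the methyl group on C4.

The geometries come from B3LYP-D3(BJ)/def2-SVP; the barriers, electronic energies in the gas phase, count from the reactant at its lowest located minimum. -0.4 kcal/mol: by so much this step's barrier moves from B3LYP/def2-SVP, 12.2 kcal/mol, to B3LYP-D3(BJ)/def2-SVP, 11.8 kcal/mol. Its class, 326 steps computed alike, has a median of -0.2 kcal/mol for that change, with eight of ten from -0.8 kcal/mol to +0.4 kcal/mol: this step lies inside that span. A small median move, -0.2 kcal/mol: on a next step of this class computed alike allow for 0.6 kcal/mol around the barrier at B3LYP/def2-SVP with the median added: so near the sum came to the barrier at B3LYP-D3(BJ)/def2-SVP in eight of ten or more of these steps. Tried on this step: 12.0 kcal/mol expected, 11.8 kcal/mol found at B3LYP-D3(BJ)/def2-SVP: off by 0.2 kcal/mol, inside the allowance.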